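Bonds to be made and broken, named by the labels of `C[CH-:9]/[NH+:3]=[N:5]/N.O[CH3:2]>>C[CH:9]([NH:3][NH:5]N)[CH2:2]O`: C9-C2 and N5-H2 form, and C2-H2 breaks. A carbon-carbon bond forms, a hydrogen-nitrogen bond forms, a carbon-hydrogen bond breaks and a nitrogen-nitrogen double bond becomes a single bond: this pattern the step shares with the other members of its class, steps that start from two molecules, all from a public data set, all recomputed alike. Of a structure only the changing bonds, and which of them have an atom in common, decide on membership; 9 non-hydrogen atoms is the largest member's size.

The molecule `C[CH-:9]/[NH+:3]=[N:5]/N` is an open chain with two formal charges on neighbouring atoms. C9 bears the negative charge, a methyl group and one hydrogen, and a single bond joins it to N3. N3 bears the positive charge and one hydrogen, and is double-bonded to N5, which carries an amino group. The partner `[CH3:2]O` is methanol, in which C2 bears the hydroxyl group and three hydrogens, H2 among them. At the saddle point C9, N3, N5, H2 and C2 make up a ring of five reacting atoms. The product `C[CH:9]([CH2:2]O)[NH:3][NH:5]N` carries no formal charge. New in it are the C9-C2 bond and the N5-H2 bond. C9 now bears the methyl group, one hydrogen, N3 and C2; C2 bears the hydroxyl group, two hydrogens and C9. N3 bears one hydrogen between C9 and N5, and N5 bears the former H2, the amino group and N3, all through single bonds, in a chain of three nitrogen atoms.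

The geometries come from B3LYP-D3(BJ)/def2-SVP; the barriers, electronic energies in the gas phase, count from the separated molecules. The barrier of this step: 37.0 kcal/mol at B3LYP-D3(BJ)/def2-SVP; 40.8 kcal/mol at ωB97M-V/def2-TZVP; the move, +3.8 kcal/mol. Eight of ten of the 44 steps of its class computed alike show a move between +0.8 kcal/mol and +4.4 kcal/mol, with a median of +2.3 kcal/mol: this step lies inside that span. With the median of the class added, the barrier at B3LYP-D3(BJ)/def2-SVP met the one at ωB97M-V/def2-TZVP within 2.1 kcal/mol in eight of ten or more of the counted steps; the same sum and allowance serve for a next step computed alike. With nothing added this step's barriers at B3LYP-D3(BJ)/def2-SVP and at ωB97M-V/def2-TZVP lie 3.8 kcal/mol apart; adding the median gives 39.3 kcal/mol and leaves 1.5 kcal/mol: within the allowance. The 44 steps counted include this step.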